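Let us start with what the two paths share. Both begin from one molecule, `Cl[CH2:2]/[CH:7]=[CH:5]\[CH:9]=[CH2:3]`. You see a chain of five carbons with chlorine on C2, and C2 also carries H2. At the other end of the chain stands the methylene carbon C3. In both paths the same hydrogen travels from one end to the other. The bond H2-C2 breaks. The bond H2-C3 forms. Along the chain the double bonds change places: C2-C7 rises to a double bond, and so does C5-C9. C7-C5 drops to a single bond, and so does C9-C3. Written out, one path is `Cl[CH2:2]/[CH:7]=[CH:5]\[CH:9]=[CH2:3]>>Cl/[CH:2]=[CH:7]\[CH:5]=[CH:9]/[CH3:3]`.

Where is the fork, then? It lies in the product only. The new double bond at C2 can carry its chlorine in two ways. One way gives `C/C=C\C=C/Cl`, and we call that the ZZ-alkenes path. The other way gives `C/C=C\C=C\Cl`, the EZ-alkenes path. The list of changing bonds is identical, and only the name tells the paths apart.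

That leaves you with a few questions. How far has the hydrogen travelled at each saddle point? How high is each barrier? What separates the two transition states?

Take the ZZ-alkenes path to begin with and look at the travelling hydrogen. The optimised saddle point has lengths of 1.40 Å for H2-C3 and 1.46 Å for H2-C2 at the ZZ-alkenes transition state. Is the hydrogen placed evenly between its two carbons? Here H2-C3 at the ZZ-alkenes transition state, 1.40 Å, is shorter than H2-C2, 1.46 Å. A length is one measure, and the bond order is another; for what comes next, the bond orders are of Wiberg's kind, in the IAO basis, at B3LYP-D3(BJ)/def2-SVP. By that measure, H2-C2 and H2-C3 are about equally far along at the ZZ-alkenes transition state.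

Now turn to the EZ-alkenes path and ask the same things. Its saddle point shows lengths of 1.43 Å for H2-C3 and 1.42 Å for H2-C2 at the EZ-alkenes transition state. For the bond orders, at the EZ-alkenes transition state, H2-C2 and H2-C3 are about equally far along. And where along the way does each saddle point stand? In the calculation, the transition state is central in both paths.

You now need energies, and a convention comes with them: the level is ωB97M-V/def2-TZVP//B3LYP-D3(BJ)/def2-SVP in the gas phase and the energies are given in electronic energy, unless something else is named; a barrier is counted from the reactant at its lowest located minimum. What does each product give back? According to the calculation, the reaction energy in electronic energy between the separate, relaxed molecules of the two sides at ωB97M-V/def2-TZVP//B3LYP-D3(BJ)/def2-SVP in the gas phase on the EZ-alkenes path, -2.3 kcal/mol, and that on the ZZ-alkenes path, -2.6 kcal/mol, are about the same.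

Then the barriers, counted from the common reactant. The computed result is that going from the EZ-alkenes path to the ZZ-alkenes path raises the barrier in electronic energy above the reactant at its lowest located minimum at ωB97M-V/def2-TZVP//B3LYP-D3(BJ)/def2-SVP in the gas phase by 4.2 kcal/mol, from 36.9 kcal/mol to 41.1 kcal/mol. The verdict comes with it: the EZ-alkenes path is favoured over the ZZ-alkenes path, of the paths computed.

What sets the two transition states apart? Begin with what they have in common: the two paths are about the same in the H2-C3 distance, the mean share of their change in bond order that the two forming and breaking bonds have made and the synchronicity, all at the transition state. That leaves the breaking bond at the carbon that bears chlorine. For that bond, H2-C2 at the ZZ-alkenes transition state, 1.46 Å, is longer than that bond at the EZ-alkenes transition state, 1.42 Å.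

One more thing you may ask: what do the barriers look like at the level of the geometries themselves? There, the barrier in electronic energy above the reactant at its lowest located minimum at B3LYP-D3(BJ)/def2-SVP in the gas phase on the EZ-alkenes path, 33.1 kcal/mol, is lower than that on the ZZ-alkenes path, 36.6 kcal/mol.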